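Take the structures as drawn, and look at which groups sit on or next to the reacting atoms: `O=C1CC[N+:2](=[CH2:3])[N-:1]1.C/[CH:8]=[CH:4]\OC(F)(F)F>>C[C@@H:8]1[N:1]2C(=O)CC[N:2]2[CH2:3][C@@H:4]1OC(F)(F)F`. As drawn, from left to right, this step is a 1,3-dipolar cycloaddition of an azomethine imine to an alkene. Start with the azomethine imine `O=C1CC[N+:2](=[CH2:3])[N-:1]1`. What makes up its ring? Five atoms: N1, N2, two methylene carbons and a carbonyl carbon. N1 carries the formal negative charge and is bonded to the carbonyl carbon. N2 carries the formal positive charge and is bonded to one of the ring methylene carbons. Outside the ring, N2 is double-bonded to C3, a methylene end with two hydrogens. Now turn to the alkene `C/[CH:8]=[CH:4]\OC(F)(F)F`. What sits on its two carbons? C8 bears a methyl group and one hydrogen, and C4 bears a trifluoromethoxy group, attached through its oxygen, and one hydrogen. Which bonds must change? Two bonds form: C3-C4 joins the methylene end to the carbon that bears the oxygen, and N1-C8 joins the negatively charged nitrogen to the carbon that bears the methyl group. C3-N2 drops to a single bond, and C4-C8 drops to a single bond. What do you find in the product `C[C@@H:8]1[N:1]2C(=O)CC[N:2]2[CH2:3][C@@H:4]1OC(F)(F)F`? A new five-membered ring of N1, N2, C3, C4 and C8, sharing both nitrogens with the original ring. Neither nitrogen carries a formal charge there, and C4 and C8 are drawn as stereocentres. Every barrier here is an electronic energy at B3LYP-D3(BJ)/def2-SVP; a solvent model enters by single points alone, on the geometries optimised in the gas phase; barriers are heights above the separated molecules. This step's barrier is 5.3 kcal/mol in the gas phase and 9.8 kcal/mol in a conductor-like polarizable continuum model of acetonitrile; that makes a shift of +4.5 kcal/mol. Looking at all 221 counted steps of this class, this change of medium moves the barrier by +3.0 kcal/mol in the median; +1.4 kcal/mol to +5.1 kcal/mol covers eight of ten steps; this step belongs to those counted and lies within that span. If a further step of this class is in question, the barrier in the gas phase plus 3.0 kcal/mol serves as the estimate of the one in the conductor-like model of acetonitrile; that estimate has a margin of 2.1 kcal/mol (so far does the span reach from its median); what the margin covers is the shift's spread among the counted steps, not a model's error; at 2.1 kcal/mol the margin is over half of the median's 3.0 kcal/mol: the rule says which way the barrier shifts rather than how far. On the present step 5.3 kcal/mol plus 3.0 kcal/mol comes out at 8.3 kcal/mol; computed in the conductor-like model of acetonitrile, the barrier is 9.8 kcal/mol; the two lie 1.5 kcal/mol apart, inside the margin; without the 3.0 kcal/mol of the rule the gap is 4.5 kcal/mol.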